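Question: what changes in `[H]/[N:9]=[CH:1]/C(N)(O)[CH:5](O)[NH2:2]>>[H]/[N:2]=[C:5](/O)C(N)(O)[CH2:1][NH2:9]`, what does its saddle point look like, and what does the step cost?

Answer. The forecaster saw the drawn structures of reactant and product and the list of the bonds that change. It saw no length, no bond order, no charge and no energy of the calculation.

The structures can be read by anyone. The reactant is `[H]/[N:9]=[CH:1]/C(N)(O)[CH:5](O)[NH2:2]`. In it N9 and C1 share a double bond, and C1 is bonded to a central carbon that bears an amino group and a hydroxyl group. The same central carbon is bonded to C5. C5 bears a hydroxyl group, the hydrogen H5 and the amino nitrogen N2, and N2 bears H2. The product is `[H]/[N:2]=[C:5](/O)C(N)(O)[CH2:1][NH2:9]`. In it the former H5 stands on C1 and the former H2 stands on N9, and the double bond lies between N2 and C5. Set side by side, the two pictures name six changes. C1-H5 forms and N9-H2 forms; C5-H5 breaks and N2-H2 breaks; C5-N2 rises to a double bond and C1-N9 drops to a single bond. Two hydrogens change their partners within one molecule, and the product side is one molecule. At the transition state the reacting atoms form a ring of six atoms.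

The forecaster thought that the geometry would decide the cost. It reasoned that H2 would change hands between N2 and N9 in a comfortable ring. The forecaster argued that H5 would have to be handed from C5 to C1 around the central carbon, and that this would force a badly bent contact with poor overlap. It reasoned that such a shift should carry a cost of its own, and that the coupling to the proton transfer would relieve it only in part. The forecaster inferred its value for the barrier from this cost. The forecaster judged that the product should be about as stable as the reactant. It reasoned that the transition state would therefore be central. It reasoned that H2 would sit close to the middle between the two nitrogens, and that it would lie somewhat on the side of N2. The forecaster expected the lengths of N2-H2 and N9-H2 to follow from that placement.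

Now the saddle point itself. The calculation places C1-H5 at 1.34 Å and N9-H2 at 1.93 Å and C5-H5 at 1.64 Å and N2-H2 at 1.04 Å at the transition state. A word on terms comes next: by bond order is meant the Wiberg bond order in the IAO basis, by charge the IAO charge, at B3LYP-D3(BJ)/def2-SVP on the data set's geometries. On the two bonds to H5: C1-H5 has made 58% of its change in bond order at the transition state, and C5-H5 has made 68% of its change in bond order. On the two bonds to H2: N2-H2 has made 14% of its change in bond order, and N9-H2 has made 11% of its change in bond order. C5-H5 is further along than N9-H2 at the transition state, and at the transition state, N2-H2 is less advanced than C1-H5. The four forming and breaking bonds have made 38% of their change in bond order on average at the transition state. For the two carbon-nitrogen bonds of the ring the calculation gives a C5-N2 bond order of 1.28 and a C1-N9 bond order of 1.43. On the hydrogen between the carbons and on its two partners it gives H5 with a charge of 0.00 e, C5 with a charge of 0.33 e and C1 with a charge of -0.05 e. For the other hydrogen and the two nitrogens it gives H2 with a charge of 0.28 e, N2 with a charge of -0.47 e and N9 with a charge of -0.64 e.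

Now the energies, and with them a convention: the level is B3LYP-D3/TZVP in the gas phase and the energies are given in electronic energy, unless something else is named; a barrier is counted from the reactant as the data set optimised it on its own. The saddle point and the energies, at B3LYP-D3/TZVP, come from the RGD1 data set, which assigned the saddle point to this reaction with a trained classifier and reports no path followed from it at a DFT level; ours, on the data set's geometries, are the bond orders and charges, at B3LYP-D3(BJ)/def2-SVP. For the step as written the calculation gives a 64.3 kcal/mol barrier in electronic energy at B3LYP-D3/TZVP in the gas phase (above the reactant as the data set optimised it on its own). For the way back it gives a 69.9 kcal/mol reverse barrier in electronic energy at B3LYP-D3/TZVP in the gas phase (above the product as the data set optimised it on its own). Between the two sides it gives a reaction energy in electronic energy at B3LYP-D3/TZVP in the gas phase (between the molecules of the two sides, each as the data set optimised it on its own) that comes to -5.5 kcal/mol. At this level the product lies lower, relative to the reactant, than the forecast of about equal stability had placed it.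

The verdicts come item by item. On the barrier: the blind forecast of 45.0 kcal/mol for the barrier in electronic energy at B3LYP-D3/TZVP in the gas phase (above the reactant as the data set optimised it on its own) was 19.3 kcal/mol too low. On the position of the transition state: the blind forecast that the transition state would be central does not hold: the transition state is early. On the forming bond to H2: the blind forecast of 1.32 Å for N9-H2 at the transition state was 0.61 Å too short. On the breaking bond to H2: the forecast of 1.25 Å for N2-H2 was 0.21 Å too long.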